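In `Br[C:2]([CH:9]=[CH2:5])=[CH2:6].C[C:8](C(=O)C(F)(F)F)=[CH2:3]>>C[C@@:8]1(C(=O)C(F)(F)F)[CH2:6][C:2](Br)=[CH:9][CH2:5][CH2:3]1` the bonds that have to be made are C5-C3 and C6-C8, two new carbon-carbon bonds. Nothing has to be broken outright; the rest is a reshuffling of double bonds. C2-C6 drops to a single bond, C5-C9 drops to a single bond and C3-C8 drops to a single bond, while C9-C2 rises to a double bond. C5-C3 joins two methylene ends. C6-C8 joins a methylene end, next to the bromine-bearing C2, to the carbon that carries the methyl and trifluoroacetyl groups. Walking round the product from C8 through C6, C2, C9, C5 and C3 gives a ring of six atoms.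

As drawn, from left to right, this step is a Diels-Alder reaction.

Reading this as someone who makes molecules, I want two numbers from the calculation. How high is the barrier, and what is the energy of the whole step? A third question sits behind those: what does each level of theory give for them?

The saddle point and the minima on both sides were optimised at B3LYP-D3(BJ)/def2-SVP. In the optimised saddle point the reacting atoms form a ring of six atoms, with an endo shape and with the trifluoroacetyl carbonyl group s-cis to the reacting C3-C8 double bond. Here the level is B3LYP-D3(BJ)/def2-SVP in the gas phase, energies are told in electronic energy and a barrier is measured from the separated molecules, save where something else is named. For the climb, the calculation gives an 8.4 kcal/mol barrier in electronic energy above the separated molecules at B3LYP-D3(BJ)/def2-SVP in the gas phase. The whole step comes out with a -43.9 kcal/mol reaction energy in electronic energy between the separate, relaxed molecules of the two sides at B3LYP-D3(BJ)/def2-SVP in the gas phase.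

Every other level here is a single point on those optimised structures. Start with the two other basis sets under the same functional. One of them gives an 8.0 kcal/mol barrier in electronic energy above the separated molecules at B3LYP-D3(BJ)/6-31G(d)//B3LYP-D3(BJ)/def2-SVP in the gas phase. For the whole step, that calculation has a -44.0 kcal/mol reaction energy in electronic energy between the separate, relaxed molecules of the two sides at B3LYP-D3(BJ)/6-31G(d)//B3LYP-D3(BJ)/def2-SVP in the gas phase. From B3LYP-D3(BJ)/def2-SVP to B3LYP-D3(BJ)/6-31G(d)//B3LYP-D3(BJ)/def2-SVP the barrier, counted from the separated molecules, moves by 0.4 kcal/mol: the two values count as about the same; both barriers are in electronic energy in the gas phase.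

The other basis set brings a 13.7 kcal/mol barrier in electronic energy above the separated molecules at B3LYP-D3(BJ)/def2-TZVP//B3LYP-D3(BJ)/def2-SVP in the gas phase. Its figure for the whole step is a -35.2 kcal/mol reaction energy in electronic energy between the separate, relaxed molecules of the two sides at B3LYP-D3(BJ)/def2-TZVP//B3LYP-D3(BJ)/def2-SVP in the gas phase. From B3LYP-D3(BJ)/def2-SVP to B3LYP-D3(BJ)/def2-TZVP//B3LYP-D3(BJ)/def2-SVP the barrier, counted from the separated molecules, rises by 5.3 kcal/mol; both barriers are in electronic energy in the gas phase.

Now the two other functionals, each with its own basis set. What do they give for the same saddle point? The first calculation of this pair arrives at an 11.6 kcal/mol barrier in electronic energy above the separated molecules at M06-2X/6-31G(d)//B3LYP-D3(BJ)/def2-SVP in the gas phase. Beside it stands a -49.9 kcal/mol reaction energy in electronic energy between the separate, relaxed molecules of the two sides at M06-2X/6-31G(d)//B3LYP-D3(BJ)/def2-SVP in the gas phase. From B3LYP-D3(BJ)/def2-SVP to M06-2X/6-31G(d)//B3LYP-D3(BJ)/def2-SVP the barrier, counted from the separated molecules, rises by 3.2 kcal/mol; both barriers are in electronic energy in the gas phase.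

The remaining calculation has a 16.5 kcal/mol barrier in electronic energy above the separated molecules at ωB97M-V/def2-TZVP//B3LYP-D3(BJ)/def2-SVP in the gas phase. For the whole step it has a -44.7 kcal/mol reaction energy in electronic energy between the separate, relaxed molecules of the two sides at ωB97M-V/def2-TZVP//B3LYP-D3(BJ)/def2-SVP in the gas phase. From B3LYP-D3(BJ)/def2-SVP to ωB97M-V/def2-TZVP//B3LYP-D3(BJ)/def2-SVP the barrier, counted from the separated molecules, rises by 8.1 kcal/mol; both barriers are in electronic energy in the gas phase.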